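`C[Si:3](C)(C)[CH2:6][C:8](C1CC1)=[O:5]>>C[Si:3](C)(C)[O:5][C:8](C1CC1)=[CH2:6]`

`COC[C:8](=[O:5])[CH2:6][Si:3](C)(C)C>>COC[C:8]([O:5][Si:3](C)(C)C)=[CH2:6]`

Each of the two reactions drawn here, read from left to right, is a 1,3-shift of a silyl group from carbon to oxygen.

The single change between the two structures is the group on C8: a cyclopropyl ring in the cyclopropyl member, a methoxymethyl chain in the methoxymethyl member. The rest of the two starting molecules is identical. Each is a ketone: C8 carries the carbonyl oxygen O5 and the methylene carbon C6, and C6 carries a trimethylsilyl group through Si3. In the cyclopropyl member the group is a three-membered carbon ring. One carbon of that ring is bonded straight to C8. In the methoxymethyl member a methylene carbon is bonded to C8, and that carbon carries a methoxy oxygen. In both reactions Si3-O5 forms and Si3-C6 breaks. C6-C8 rises to a double bond, and C8-O5 drops to a single bond. The varied group sits on C8, the central atom of the chain C6, C8, O5, directly next to the two atoms at which silicon's bonds change. The group's own bonds stay as drawn. The products are silyl enol ethers: C6 is now a terminal methylene carbon double-bonded to C8, and O5 links C8 to the trimethylsilyl group.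

All barriers here come from one level, B3LYP-D3(BJ)/def2-SVP, in the gas phase; for either member a barrier is the height above the reactant at its lowest located minimum; each structure is optimised at B3LYP-D3(BJ)/def2-SVP, and the harmonic frequencies are computed on it at the same level; two barriers that lie 1.0 kcal/mol or less apart count as too close to call; the free energies are for 298.15 K, each molecule taken as an ideal gas at 1 atm.

The cyclopropyl member comes to a barrier of 34.1 kcal/mol in electronic energy, the methoxymethyl member to one of 35.8 kcal/mol; the cyclopropyl member's is the lower by 1.7 kcal/mol.

The barriers in free energy are 34.3 kcal/mol for the cyclopropyl member and 35.6 kcal/mol for the methoxymethyl member; the cyclopropyl member's is the lower by 1.3 kcal/mol.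

Going from electronic energy to free energy, the barrier of the cyclopropyl member moves by +0.2 kcal/mol, that of the methoxymethyl member by -0.2 kcal/mol; the methoxymethyl member's barrier less the cyclopropyl member's makes a gap of +1.7 kcal/mol before the change and of +1.3 kcal/mol after, a move of 0.4 kcal/mol.

Across 196 counted pairs of 185 reactions in this class, a gap moves by 0.5 kcal/mol in the median where a barrier moves by 0.4 kcal/mol (sizes alone), and by 0.9 kcal/mol or less in eight pairs of ten; 127 of the pairs have a gap that is called in electronic energy: in free energy the order is kept in 105 of these, turned round in none and too close to call in 22; this pair is among those counted.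

As for a further pair of this class, the gap in free energy is usually found within 0.9 kcal/mol of the gap in electronic energy; against a gap's 0.5 kcal/mol, a barrier's own median move is 0.4 kcal/mol: no more; none of these numbers says how accurate the harmonic treatment is.

The gap of this pair moves by 0.4 kcal/mol, which lies within the 0.9 kcal/mol of eight in ten; the pair's order holds: the cyclopropyl member has the lower barrier in electronic energy and in free energy.

How often such an estimate holds was counted on some computed cases of the class; for further cases it may hold less often.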